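Question: for the closure of `CC(C)CC(C)(N)C(=O)O` to `CC1(C)CC(C)(N)C1=O` with release of `O`, what did a forecast from the structures alone say about the barrier and the transition state, and what does the calculation give?

The forecaster had the drawn structures, the list of bonds that change, and the level and medium of the calculation. It had no energy, no length and no bond order. The labelled reaction is `CC(N)(C[CH:7](C)C)[C:2](=O)[OH:8]>>CC1(N)C[C:7](C)(C)[C:2]1=O.[OH2:8]`. The drawing shows a carboxylic acid whose acid carbon is C2 and whose hydroxyl oxygen is O8. C7 is a tertiary carbon that bears two methyl groups and the hydrogen H7. C7 is joined through a methylene group to the quaternary carbon that carries a methyl group, the amino group and C2. Four bonds are involved. C7-C2 forms and O8-H7 forms. C7-H7 breaks and C2-O8 breaks. With C7 joined to C2, the product holds a ring of four carbon atoms with a ketone group in it, and H7 leaves with O8 as water. At the saddle point the reacting atoms C7, H7, O8 and C2 make a ring of four atoms.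

The forecaster reasoned that the hydrogen on C7 has no neighbouring group to help it leave. It thought that the hydroxyl oxygen would accept this hydrogen poorly. The forecaster judged that the acid carbon would respond slowly to attack by a plain alkyl carbon. It reasoned that the amino group stands too remote from the reacting atoms to assist. The small cyclic array should, in the forecaster's view, force the hydrogen along a bent route. The forecaster concluded that the barrier would be of the kind met in unassisted activation of a carbon-hydrogen bond. The forecaster assumed that the step costs energy overall and builds a small ring, so it expected a late transition state. It pictured the bond from C2 to O8 as stretched there, and it expected the new bond from C7 to C2 to be fairly short already.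

Now the geometry of the optimised saddle point. The new carbon-carbon contact appears as C7-C2 measuring 2.07 Å at the transition state, against C7-C2 measuring 1.54 Å at the product end of the path. The blind forecast of 2.05 Å for C7-C2 at the transition state was 0.02 Å too short, which counts as a hit. The departing hydroxyl group starts with C2-O8 measuring 1.35 Å at the reactant end of the path, and the saddle point has C2-O8 measuring 1.85 Å at the transition state. On this second distance, the forecast of 1.95 Å for C2-O8 was 0.10 Å too long, which counts as a hit. The hydrogen sits between its two partners, with C7-H7 measuring 1.50 Å and O8-H7 measuring 1.21 Å. The vibration that carries the molecule across has a single imaginary frequency of 1649i cm-1. Within that mode, of the stretching of the four forming and breaking bonds in the imaginary mode, C7-H7 makes up 53%, and of the stretching of the four forming and breaking bonds in the imaginary mode, O8-H7 makes up 47%.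

The next question is how high the saddle point lies. A convention comes before the energies: what follows is electronic energy at ωB97M-V/def2-TZVP on geometries from B3LYP-D3(BJ)/def2-SVP in the gas phase wherever nothing else is named, with each barrier counted from the minimum at the reactant end of the path. Two other functionals serve as a check. One of them yields a barrier in electronic energy above the minimum at the reactant end of the path at B3LYP-D3(BJ)/def2-SVP in the gas phase that comes to 84.7 kcal/mol. The other yields a barrier in electronic energy above the minimum at the reactant end of the path at M06-2X/def2-TZVP//B3LYP-D3(BJ)/def2-SVP in the gas phase that comes to 88.7 kcal/mol. The reference value is a barrier in electronic energy above the minimum at the reactant end of the path at ωB97M-V/def2-TZVP//B3LYP-D3(BJ)/def2-SVP in the gas phase that comes to 87.1 kcal/mol. As to this height, the blind forecast of 88.0 kcal/mol for the barrier in electronic energy above the minimum at the reactant end of the path at ωB97M-V/def2-TZVP//B3LYP-D3(BJ)/def2-SVP in the gas phase was 0.9 kcal/mol too high, which counts as a hit. For the step as a whole the calculation finds a reaction energy of 27.1 kcal/mol in electronic energy between the minima at the two ends of the path at ωB97M-V/def2-TZVP//B3LYP-D3(BJ)/def2-SVP in the gas phase.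

What remains is how far each bond has come at the saddle point. For what follows, by bond order is meant the Wiberg bond order in the IAO basis, by charge the IAO charge, at B3LYP-D3(BJ)/def2-SVP. Of the two bonds that break, C7-H7 has made 68% of its change in bond order at the transition state, and C2-O8 has made 62% of its change in bond order. Of the two that form, O8-H7 has made 46% of its change in bond order, and C7-C2 has made 37% of its change in bond order. On average the four forming and breaking bonds stand at 53% of their change in bond order. Regarding the place of the saddle point on the path, the blind forecast that the transition state would be late does not hold: the saddle point is central.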